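`CN(C)C(=O)[CH:3]=[N+:7]=[N-:2].CO[C:8]#[CH:4]>>CO[C:8]1=[CH:4][C@@H:3](C(=O)N(C)C)[N:7]=[N:2]1`

`CN(C)C(=O)[CH:3]=[N+:7]=[N-:2].C[C:8]#[CH:4]>>CN(C)C(=O)[C@H:3]1[N:7]=[N:2][C:8](C)=[CH:4]1`

Taken from left to right as drawn, each of the two reactions is a 1,3-dipolar cycloaddition of a diazo compound to an alkyne.

A single group separates the two structures: the methoxy member carries a methoxy group on C8 of the alkyne, bonded through its oxygen, and the methyl member carries a methyl group there. On the left-hand side of each reaction stand two separate molecules: the diazo compound, in which C3 bears the dimethylamide group and the chain C3, N7, N2 ends in N2, and the alkyne, in which C8 is triply bonded to C4 and C4 bears a hydrogen. The diazo compound is the same molecule in both members. On the right-hand side stands one molecule, with a ring of five atoms: C3, C4, C8, N2 and N7. It has two bonds that the left-hand side lacks, C3-C4 and N2-C8. No bond between two atoms is gone outright. C3-N7 drops to a single bond, and the triple bond C4-C8 is a double bond in the ring. The formal charges on N7 and N2 are gone. The varied group stands on C8 on both sides, directly on an atom whose bonds change: on the left-hand side at the end of the triple bond, on the right-hand side on the ring atom bonded to N2 and C4.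

The same structures, those optimised at B3LYP-D3(BJ)/def2-SVP, are used at both levels; for both members the reaction energy is taken between the separate, relaxed molecules of the two sides, right-hand side less left-hand side; the four reaction energies are electronic energies, computed for the gas phase; lower means more negative or less positive, and a lower member is named only where the two differ by more than 1.0 kcal/mol.

For the reaction energy at B3LYP/def2-SVP the calculation returns -52.9 kcal/mol for the methoxy member and -43.3 kcal/mol for the methyl member: the methoxy member is lower in reaction energy by 9.6 kcal/mol.

The methoxy member has a reaction energy of -58.9 kcal/mol at B3LYP-D3(BJ)/def2-SVP, the methyl member one of -49.1 kcal/mol: a difference of 9.8 kcal/mol, and the methoxy member lies lower.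

Run the methyl member's reaction forwards and the methoxy member's backwards, on paper: the energy of that exchange is the methyl member's reaction energy less the methoxy member's.

From B3LYP/def2-SVP to B3LYP-D3(BJ)/def2-SVP, -6.0 kcal/mol is the shift of the methoxy member's reaction energy and -5.8 kcal/mol that of the methyl member's; the difference was +9.6 kcal/mol and becomes +9.8 kcal/mol: a change of 0.2 kcal/mol.

For this class the count runs over 566 pairs, which draw on 491 reactions: the median shift of a reaction energy is 6.8 kcal/mol in size, the median change of a difference 0.8 kcal/mol; eight in ten differences change by 1.6 kcal/mol or less; for the 415 pairs that can be ranked at B3LYP/def2-SVP, the ranking at B3LYP-D3(BJ)/def2-SVP is the same in 372, reversed in 7 and too close to call in 36; the pairs counted for the class include this pair.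

In the case of one more pair from this class, the difference at B3LYP/def2-SVP is kept as the estimate at B3LYP-D3(BJ)/def2-SVP, with 1.6 kcal/mol either way covering eight cases out of ten; of the 415 ranked pairs the ranking survives in 372; a difference changes by 0.8 kcal/mol in the median, a reaction energy on its own shifts by 6.8 kcal/mol: at least twice as much; the 1.6 kcal/mol reflects how the differences scatter, not how accurate either level is.

Held against that rule, this pair's difference changes by 0.2 kcal/mol, within the rule's 1.6 kcal/mol; and the methoxy member keeps the lower reaction energy from B3LYP/def2-SVP to B3LYP-D3(BJ)/def2-SVP.

How often such an estimate holds was counted on some computed cases of the class; for further cases it may hold less often.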